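Could you take me through this step, and tell me what margin to keep when I estimate the barrier of a further one?

Gladly; start with the drawing, `COC(C[C:9]#[CH:8])OC.C1CO[BH:5]O1>>COC(C/[CH:9]=[CH:8]/[B:5]1OCCO1)OC`. The alkyne `[CH:8]#[C:9]CC(OC)OC` has two carbons at its triple bond. C8, at the end of the chain, carries one hydrogen. C9 carries a methylene group, and that methylene group leads on to a carbon bearing two methoxy groups and a hydrogen. The borane `[BH:5]1OCCO1` is a five-membered ring of one boron, two oxygens and two methylene carbons. Its boron, B5, is bonded to both ring oxygens and bears the hydrogen H5. The step drawn here, read from left to right, is a hydroboration of an alkyne by a free monomeric borane, boron and hydrogen adding to one side over four centres. Now take the bonds one at a time. The new bond C8-B5 forms at the end of the chain. The new bond C9-H5 forms at the other alkyne carbon. B5-H5 breaks. C8-C9, a triple bond on the left, is a double bond on the right. In the product `COC(C/[CH:9]=[CH:8]/[B:5]1OCCO1)OC`, C8 bears B5 and its own hydrogen, C9 bears the former H5 and the methylene group, and the drawing sets the boron ring and the methylene group on opposite sides of the new double bond.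

Both barriers start from the separated molecules; B3LYP-D3(BJ)/def2-SVP is the level of geometries, harmonic frequencies and energies alike; the gases are ideal, 1 atm each, 298.15 K; in this class two molecules meet at the saddle point. A free energy of activation holds more than the electronic barrier: the changes in zero-point energy and thermal enthalpy, and the entropy change times minus the temperature. +11.9 kcal/mol: that is the correction of this step, whose barrier is 31.5 kcal/mol in electronic energy and 43.4 kcal/mol in free energy. By itself the entropy term is +12.4 kcal/mol: two molecules that moved freely are one unit at the saddle point, and that motion is now vibration. Counted over 126 of the class's steps, the correction has a median of +12.8 kcal/mol; the middle four fifths reach from +11.2 kcal/mol to +14.2 kcal/mol; the step told here lies inside that range. To estimate a further step of this class, add 12.8 kcal/mol to its electronic barrier and expect to be within 1.6 kcal/mol, as for at least four in five counted steps. Tried on this step: 31.5 kcal/mol and 12.8 kcal/mol add up to 44.3 kcal/mol; the calculation gives 43.4 kcal/mol: 0.9 kcal/mol off, inside the margin.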